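`Fc1cccc([N:9]=[N+:2]=[N-:5])c1.CC(=O)O[CH:1]=[CH2:8]`

Two bonds have to be made, N9-C1 and N5-C8, and you can find both in the reaction as drawn: `Fc1cccc([N:9]=[N+:2]=[N-:5])c1.CC(=O)O[CH:1]=[CH2:8]>>CC(=O)O[C@H:1]1[N:9](c2cccc(F)c2)[N:2]=[N:5][CH2:8]1`. As drawn, from left to right, this step is a 1,3-dipolar cycloaddition of an azide to an alkene.

Take the left side of the arrow to begin with, and read the atoms off with me. The azide chain runs N9, N2, N5. N9 is the nitrogen that carries the benzene ring, and that ring has its fluorine meta to the azide. N2 is the central nitrogen, with a formal plus charge, and N5 is the terminal nitrogen, with a formal minus charge. In the other molecule, C1 is the alkene carbon that carries the oxygen of the ester group, and C8 is the methylene end of the double bond.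

Now the right side. N9 has joined C1, and N5 has joined C8. C1-C8 drops to a single bond, and N9-N2 drops to a single bond too. The formal charges on N2 and N5 are gone. The product holds a ring of five atoms. Walk round it and you meet C1, N9, N2, N5 and C8. C1 now has four different neighbours, and the drawing gives it a defined configuration.

A word on the numbers we will use: unless something else is named, barriers are counted from the complex of the two partners and given in electronic energy, in the gas phase, at B3LYP-D3(BJ)/def2-SVP. Charges are IAO charges and bond orders are Wiberg bond orders in the IAO basis.

What distances do you find for N9-C1 and N5-C8 at the start of the stretch in which the bonds change? 3% of the way along the stretch of the path in which the bonds change, the electronic energy at B3LYP-D3(BJ)/def2-SVP in the gas phase lies 9.4 kcal/mol above the complex of the two partners; N9-C1 measures 2.53 Å (bond order 0.06), N5-C8 measures 2.51 Å (0.07).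

Where on that stretch does the transition state lie? The transition state is reached at 40% of the stretch of the path in which the bonds change.

How high is it? The climb to it comes out as a barrier of 18.8 kcal/mol above the complex of the two partners, in electronic energy at B3LYP-D3(BJ)/def2-SVP in the gas phase. Beside it stands a barrier of 23.4 kcal/mol above the complex of the two partners, in electronic energy at ωB97M-V/def2-TZVP//B3LYP-D3(BJ)/def2-SVP in the gas phase.

Would you call that transition state early or late? At the transition state the two forming bonds stand, on average, at 35% of their change in bond order; under 40% counts as early and over 60% as late, so it is early; the per cent of the stretch measures something else, the place on the way. The path has a single stage.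

Past the transition state, look once more at N9-C1 and N5-C8. 73% of the way along the stretch of the path in which the bonds change, the electronic energy at B3LYP-D3(BJ)/def2-SVP in the gas phase lies 4.8 kcal/mol above the complex of the two partners; N9-C1 measures 1.89 Å (bond order 0.64), N5-C8 measures 1.66 Å (0.85).

Mind this: the point at 73% of that stretch is not the path's end: its energy stands 28.2 kcal/mol above the minimum at the product end of the path. The calculation gives a -23.4 kcal/mol reaction energy between the minima at the two ends of the path, in electronic energy at B3LYP-D3(BJ)/def2-SVP in the gas phase.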